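An amino group and a carbon-carbon double bond sit on the same carbon in this reaction: `N[C:7](C[CH2:4][C:6](=O)O)=[C:5](O)O>>N[C:7]1([C:5](O)(O)[C:6](=O)O)C[CH2:4]1`. Steps of two public data sets, computed anew, with the same pattern of forming, breaking and order-changing bonds between the same elements make up its class.

What does the reactant hold at each reacting atom? It is one open chain with no formal charge. C7 bears the amino group, and its double bond runs to C5. C5 carries two hydroxyl groups. From C7 the chain runs through an unlabelled methylene carbon to C4, itself a methylene carbon, and C4 holds C6. C6 is the carbon of a carboxylic acid group, with its carbonyl oxygen and its hydroxyl group.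

Which bonds change? Two bonds form and one breaks. C4-C6 breaks, so the acid group is lost from the methylene end of the chain. C5-C6 forms, and the acid group stands on the carbon with the two hydroxyl groups. C4-C7 forms across the three-carbon stretch of the chain. C5-C7 drops to a single bond.

Do any hydrogens change place? As drawn, none does: each stays on its atom, and one molecule is drawn on each side.

Which atoms make up the ring at the saddle point? C4, C5, C6 and C7 form a ring of four atoms there.

What is new in the product, `N[C:7]1([C:5](O)(O)[C:6](=O)O)C[CH2:4]1`? It has a three-membered ring of C4, C7 and the unlabelled methylene carbon. C7, in that ring, now bears the amino group and C5, and C5 bears its two hydroxyl groups and the acid group.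

The geometries come from B3LYP-D3(BJ)/def2-SVP; the barriers, electronic energies in the gas phase, count from the minimum at the reactant end of the path. This step's barrier is 58.5 kcal/mol at B3LYP/def2-SVP and 56.9 kcal/mol at B3LYP-D3(BJ)/def2-SVP: it moves by -1.6 kcal/mol. That move has a median of -0.5 kcal/mol in its class (256 steps computed alike) and runs from -1.8 kcal/mol to +0.2 kcal/mol in eight of ten: this step lies inside that span. A small median move, -0.5 kcal/mol: what counts on a next step of this class computed alike is the allowance, 1.3 kcal/mol around the barrier at B3LYP/def2-SVP with the median added: it held in eight of ten or more of these steps. This step's own sum, 58.0 kcal/mol, misses its barrier at B3LYP-D3(BJ)/def2-SVP by 1.1 kcal/mol: within the allowance; without the median added the miss is 1.6 kcal/mol; this step is itself among the 256 steps counted.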